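`C/[N:5]=[N+:2](\C)[N-:8]C(=O)C(F)(F)F.N#C[C:3](C#N)=[CH2:9]`

Bonds that change in this step: N5-C3, N8-C9, N5-N2, C3-C9 and N2-N8, all between labelled atoms of the reaction as drawn, `C/[N:5]=[N+:2](\C)[N-:8]C(=O)C(F)(F)F.N#C[C:3](C#N)=[CH2:9]>>C[N:5]1[N:2](C)[N:8](C(=O)C(F)(F)F)[CH2:9][C:3]1(C#N)C#N`. The step drawn here, read from left to right, is a 1,3-dipolar cycloaddition of an azimine to an alkene.

The azimine is `C/[N:5]=[N+:2](\C)[N-:8]C(=O)C(F)(F)F`, a chain of three nitrogens, N5, N2 and N8. N5 carries a methyl group and is double-bonded to N2. N2 carries the second methyl group and the formal positive charge. N8 carries the formal negative charge and an acyl group: a carbonyl carbon with a trifluoromethyl group on it. So the two ends of the chain are N5 and N8, and those are the nitrogens that get new partners. The alkene is `[CH2:9]=[C:3](C#N)C#N`. Its double bond is C3-C9. C3 carries two cyano groups, and C9 is a methylene end with two hydrogens.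

The pairing, as the labels have it: N5, the end with the methyl group, goes to C3, the carbon with the two cyano groups; N8, the acylated end, goes to C9, the methylene carbon. N5-C3 forms and N8-C9 forms. N5-N2 drops to a single bond. C3-C9 drops to a single bond. N2-N8 is drawn single on both sides of the arrow.

The product, `C[N:2]1[N:8](C(=O)C(F)(F)F)[CH2:9][C:3](C#N)(C#N)[N:5]1C`, has a new ring of five atoms, N5, N2, N8, C9 and C3, with three nitrogens in a row and no formal charges left. C3 now bears N5 beside its two cyano groups, and C9 now bears N8.

Barriers from the complex of the two partners, in electronic energy, in the gas phase, on geometries optimised at B3LYP-D3(BJ)/def2-SVP. From the separated molecules this step's barrier at B3LYP-D3(BJ)/def2-SVP reads -7.0 kcal/mol: the minus sign means that the saddle point lies below them; they first bind to a complex 13.9 kcal/mol below them, and from that complex the barriers here are counted. One caution: in a basis of this size each partner borrows the other's basis functions once the two are close, which lowers the complex and the transition state by a few kcal/mol against the separated molecules (basis-set superposition).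

+3.0 kcal/mol: by so much this step's barrier moves from B3LYP-D3(BJ)/def2-SVP, 6.9 kcal/mol, to B3LYP-D3(BJ)/def2-TZVP, 9.9 kcal/mol. For that change the class's median is +2.9 kcal/mol over 186 steps computed alike; eight of ten lie between +2.0 kcal/mol and +3.9 kcal/mol; this step lies inside that span. Add the class's median to a barrier at B3LYP-D3(BJ)/def2-SVP: in eight of ten or more of these steps the sum lay within 1.0 kcal/mol of the barrier at B3LYP-D3(BJ)/def2-TZVP; on a next step of the class allow for as much. On this step itself 6.9 kcal/mol with the median added gives 9.8 kcal/mol, 0.1 kcal/mol from the 9.9 kcal/mol at B3LYP-D3(BJ)/def2-TZVP: within that allowance; taken as it is, the barrier at B3LYP-D3(BJ)/def2-SVP misses that at B3LYP-D3(BJ)/def2-TZVP by 3.0 kcal/mol; this step is itself among the 186 steps counted.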